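`CCC[C:3]([C-:5](S(C)(=O)=O)[N+:9](C)=[CH2:2])=[O:6]`

The bonds to be made and broken among C2, C3, C5, O6 and N9 are read from the reaction as drawn: `CCC[C:3]([C-:5](S(C)(=O)=O)[N+:9](C)=[CH2:2])=[O:6]>>CCC[C:3]1=[C:5](S(C)(=O)=O)[N:9](C)[CH2:2][O:6]1`. The step drawn here, read from left to right, is a ring closure of an acyl azomethine ylide to a 4-oxazoline.

The reactant is an open-chain molecule with two opposite formal charges on neighbouring atoms. N9 carries the positive charge, bears a methyl group and is joined by a double bond to C2, a methylene end. C5, bonded to N9, carries the negative charge and bears a methylsulfonyl group. C5 is also bonded to C3, a carbonyl carbon that holds a propyl chain and a double bond to O6. The product is a neutral molecule with a five-membered ring. New on the product side is the single bond C2-O6, which links the methylene end to the carbonyl oxygen. As drawn, no bond is lost outright. N9-C2 drops to a single bond, C3-O6 drops to a single bond, and C5-C3 rises to a double bond. The ring runs from O6 through C2, N9, C5 and C3 back to O6. In it, C2 stands between nitrogen and oxygen with its two hydrogens, C3 bears the propyl chain, and C5 bears the methylsulfonyl group.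

The energies are electronic, in the gas phase; by reaction energy is meant the difference between the reactant and the product, each at its lowest located minimum; both levels are run on one set of geometries, from B3LYP-D3(BJ)/def2-SVP. The reaction energy of this step is -13.2 kcal/mol at B3LYP/def2-SVP, -12.5 kcal/mol at B3LYP-D3(BJ)/def2-SVP, a shift of +0.7 kcal/mol. Within the class, over 55 counted steps, the shift has its median at +1.0 kcal/mol; +0.4 kcal/mol to +1.7 kcal/mol holds eight of ten; this step, one of those counted, lies inside that span. For a further step of this class, the estimate of the reaction energy at B3LYP-D3(BJ)/def2-SVP is the value at B3LYP/def2-SVP plus 1.0 kcal/mol; 0.7 kcal/mol is the margin, as far as that span reaches from the median; that margin is on the change of level alone; in this class the margin exceeds half of the median shift (0.7 kcal/mol against 1.0 kcal/mol): eight of ten counted steps shift the same way, by anything from +0.4 kcal/mol to +1.7 kcal/mol, so the rule gives the direction rather than the size. Worked on this step, -13.2 kcal/mol plus 1.0 kcal/mol makes -12.2 kcal/mol; the value computed at B3LYP-D3(BJ)/def2-SVP is -12.5 kcal/mol, 0.3 kcal/mol away, inside the margin; taken over unchanged, the value at B3LYP/def2-SVP would lie 0.7 kcal/mol from the one at B3LYP-D3(BJ)/def2-SVP.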